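`C[C@H:8]1[C:7](=[O:5])[CH2:3][CH:4]=[C:9]1c1ccccc1F`

Look at the ring of the reactant and start with what hangs on it. C7 is a ketone carbon carrying O5, and its two neighbours in the ring are C8 and C3. What sits on those neighbours? C8 bears a methyl group and one hydrogen, and it is a stereocentre. C3 is a plain methylene. Next to C8 stands C9, which bears an ortho-fluorophenyl group and is joined by a double bond to C4. C4 carries one hydrogen and links back to C3, and that closes a five-membered ring. So you have a ring ketone with one carbon-carbon double bond, and a saturated carbon separates the carbonyl group from that double bond on each side.

What happens to this ring? Here is the reaction as drawn: `C[C@H:8]1[C:7](=[O:5])[CH2:3][CH:4]=[C:9]1c1ccccc1F>>C/[CH:8]=[C:9](\c1ccccc1F)[CH:4]=[CH2:3].[C-:7]#[O+:5]`. Count the atoms on the right. C7 and O5 have left as carbon monoxide, and one molecule has become two. Which atoms stay behind? The four remaining ring carbons now form an open chain, in the order C3, C4, C9, C8.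

Now read off the bonds. C7 has to give up both of its ring bonds, so C8-C7 breaks and C3-C7 breaks. No new bond forms between atoms that were apart. What becomes of the chain? C8-C9 rises to a double bond, C4-C3 rises to a double bond, and C9-C4 drops to a single bond, which gives you a diene. C3 is now a methylene end. The stereocentre at C8 is gone, and C8 is an alkene carbon bearing the methyl group and one hydrogen. The carbon-oxygen bond goes from the double bond of the ketone to the triple bond drawn for carbon monoxide, with a formal charge on each of its atoms. The methyl group and the fluorophenyl ring stay as they are, and C9 keeps the ring.

No structure was relaxed in a solvent: each number there rests on single points at the gas-phase geometries and is set against the gas phase; energies are electronic, at B3LYP-D3(BJ)/def2-SVP, the barrier counted from the minimum at the reactant end of the path; 0.5 kcal/mol or less counts as about the same. For this loss of carbon monoxide the calculation gives a barrier of 52.9 kcal/mol in the gas phase. Acetonitrile raises the barrier by 1.9 kcal/mol in the conductor-like model and raises it by 3.3 kcal/mol in SMD. Toluene raises the barrier by 1.1 kcal/mol in the conductor-like model and raises it by 2.6 kcal/mol in SMD. Of the two solvents in the conductor-like model, acetonitrile gives the higher barrier, by 0.8 kcal/mol. The charges are IAO charges. The labelled atoms are the ring carbons C3, C4, C7, C8 and C9 and the carbonyl oxygen O5, and at them C8-C7 and C3-C7 break, C8-C9 and C4-C3 rise to double bonds, C9-C4 drops to a single bond, and C7-O5 becomes the bond of carbon monoxide. At the transition state the labelled atoms bear 0.40 e less charge, signs aside, than at the reactant end of the path. Take 100 steps computed alike whose labelled atoms bear over 0.10 e less charge, signs aside, at the transition state: acetonitrile in the conductor-like model lowers the barrier in 31 of them, leaves it about the same in 36 and raises it in 33; this step is among the 33 with the higher barrier; in SMD acetonitrile raises this step's barrier.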